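`FC(F)(F)[C:8]#[N+:2][O-:1].COC(=O)[C:5](F)=[CH2:9]`

Bonds to account for: C8-C5 forms and O1-C9 forms, in the same step, while C8-N2 drops from a triple to a double bond and C5-C9 drops from a double to a single bond. No atom leaves either molecule: the product holds every atom of both.

The molecule that carries C8 is `FC(F)(F)[C:8]#[N+:2][O-:1]`. Its reacting unit is the chain C8, N2, O1, with a formal positive charge on N2 and a formal negative charge on O1. C8 bears one substituent, a trifluoromethyl group. N2 sits in the middle of the chain, and O1 is its terminal atom.

The other molecule is `COC(=O)[C:5](F)=[CH2:9]`. Its double bond joins C5 and C9, and all of its substituents stand on C5: a fluorine and a methyl ester group, attached through the ester's carbonyl carbon. C9 is a bare methylene end with two hydrogens.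

At the transition state the reacting atoms form a ring of five atoms.

The product is `COC(=O)[C@@:5]1(F)[C:8](C(F)(F)F)=[N:2][O:1][CH2:9]1`, an isoxazoline. Its ring runs O1, N2, C8, C5, C9 and back to O1, with the oxygen and the nitrogen as neighbours, and the formal charges of N2 and O1 are gone. The trifluoromethyl group stays on C8, outside the ring, and C8 now stands between N2 and C5. The fluorine and the ester group stay on C5, also outside the ring, with the ester's carbonyl and methoxy group intact. C5 now carries four different groups and is a stereocentre, drawn here as one hand. C9 keeps its two hydrogens and is the ring methylene between C5 and O1. The trifluoromethyl group and the two groups on C5 end up on neighbouring ring atoms.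

48 reactions that we have computed ourselves make up a card of this reaction's class: each, as drawn, a 1,3-dipolar cycloaddition of a nitrile oxide to an alkene, each with a path that joins its two ends; all of them are computed here along the path that bonds the substituted carbon of the alkene to the carbon end of the dipole, pair a nitrile oxide with a 1,1-disubstituted alkene, and vary in the group on the nitrile oxide's carbon and in the group on the acrylate carbon that bears the ester. A barrier counts from the separated molecules; all energies are electronic, at ωB97M-V/def2-TZVP//B3LYP-D3(BJ)/def2-SVP in the gas phase. On the card the middle eight tenths of the barriers run from 9.2 kcal/mol to 14.7 kcal/mol, around a median of 11.9 kcal/mol. How far such an estimate carries, the members show: left out in turn and given the median of the others, they are missed by 1.8 kcal/mol on the mean; for 58% of them the estimate lies within two kcal/mol. Left out in its turn, this reaction is given 11.8 kcal/mol. Calculated, the barrier is 13.8 kcal/mol. That lies inside the span of the card's middle eight tenths. The estimate came out 2.0 kcal/mol too low, a miss about as large as the card's mean error of 1.8 kcal/mol. At the saddle point, for C8-C5 the card's middle eight tenths run from 2.20 Å to 2.29 Å, the card's estimate is 2.24 Å, the calculated length 2.21 Å; for O1-C9 the card's middle eight tenths run from 2.11 Å to 2.25 Å, the card's estimate is 2.20 Å, the calculated length 2.25 Å. The saddle point is early, judged by how far the bond changes have come.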